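Bonds to track in `CCC(=O)[C:4]1=[CH:3][O:9][C:1]1(C)C>>CCC(=O)[C:4]([CH:3]=[O:9])=[C:1](C)C`: O9-C1 breaks, and no link forms between atoms that were apart. In the same step, O9-C3 rises to a double bond, C4-C1 rises to a double bond, and C3-C4 drops to a single bond. The reactant is a neutral ring of four atoms, running O9, C3, C4, C1 and back to O9, with oxygen as its one heteroatom. C1 is the saturated ring carbon; it bears two methyl groups and has no hydrogen. C3 carries one hydrogen and is the ring carbon bonded to O9 on the other side. C4 carries a propanoyl group: its ketone carbon is bonded directly to C4, and the ketone oxygen and ethyl group stand outside the ring. The product has no ring. C3 is now an aldehyde carbon with O9 as its oxygen, C4 bears that aldehyde and the ketone, and C1 is the alkene carbon at the end of the chain. 58 reactions that we have computed ourselves make up a card (the numbers of one class's reactions, counted together) of this reaction's class: each is, as drawn, a four-electron ring opening of a 2H-oxete; all of them start from 2H-oxete, 3-methyl-2H-oxete, or a 2,2-dimethyl-2H-oxete with a group at position 3. The level is ωB97M-V/def2-TZVP//B3LYP-D3(BJ)/def2-SVP in the gas phase, the energies are electronic, and a barrier counts from the minimum at the reactant end of the path. The card's barriers: median 27.9 kcal/mol; eight in ten from 25.6 kcal/mol to 30.1 kcal/mol. The card checks itself: one member is left out and estimated by the median of the rest, and so each in turn; the mean miss is 1.4 kcal/mol, and for 76% of the members the estimate comes within two kcal/mol. Without this reaction in the count the card's median, its estimate, is 28.0 kcal/mol. The barrier that the calculation finds for this reaction is 23.5 kcal/mol. That lies under the lower end of the span of the card's middle eight tenths. The estimate missed by 4.5 kcal/mol, too high; that is larger than the card's mean error of 1.4 kcal/mol. At the saddle point, eight of ten of the card's reactions show O9-C1 at 2.06 Å to 2.12 Å; estimate 2.09 Å, calculation 2.13 Å.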